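The case under discussion is `C=C(c1ccc(C)cc1)/[CH:8]=[CH:4]\[CH:2]=[CH:9]/[CH3:5]>>C=C(c1ccc(C)cc1)[CH2:8]/[CH:4]=[CH:2]\[CH:9]=[CH2:5]`. On the left, C8 carries a carbon that bears a methylene end and a benzene ring, and that ring has a methyl group para to this carbon. At the other end of the chain, C5 is a methyl group on C9, and H5 is one of its hydrogens. Between C8 and C9 stand C4 and C2, each carrying one hydrogen.

Comparing the two sides, H5-C5 breaks and H5-C8 forms. C5-C9 rises to a double bond, C2-C4 rises to a double bond, C9-C2 drops to a single bond and C4-C8 drops to a single bond. As drawn, from left to right, this step is a [1,5]-sigmatropic hydrogen shift.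

The saddle point and the minima on both sides were optimised at B3LYP-D3(BJ)/def2-SVP in the gas phase, and every other level in this discussion is a single point on those geometries. How high is the barrier at the geometry's own level? What does each other level give for this one saddle point? And how far does each of those numbers lie from the first?

In this discussion, what follows is electronic energy at B3LYP-D3(BJ)/def2-SVP in the gas phase wherever nothing else is named, with each barrier counted from the reactant at its lowest located minimum. The step faces a barrier in electronic energy above the reactant at its lowest located minimum at B3LYP-D3(BJ)/def2-SVP in the gas phase that comes to 37.8 kcal/mol. The opening pair shares a basis set, and its first member yields a barrier in electronic energy above the reactant at its lowest located minimum at B3LYP/6-31G(d)//B3LYP-D3(BJ)/def2-SVP in the gas phase that comes to 41.1 kcal/mol. Its second member, with the dispersion term added, yields a barrier in electronic energy above the reactant at its lowest located minimum at B3LYP-D3(BJ)/6-31G(d)//B3LYP-D3(BJ)/def2-SVP in the gas phase that comes to 39.2 kcal/mol. The next single point stands alone for its functional and brings a barrier in electronic energy above the reactant at its lowest located minimum at M06-2X/6-311+G(d,p)//B3LYP-D3(BJ)/def2-SVP in the gas phase that comes to 39.6 kcal/mol. The closing pair shares a functional across two basis sets, and its first member brings a barrier in electronic energy above the reactant at its lowest located minimum at ωB97X-D/6-311+G(d,p)//B3LYP-D3(BJ)/def2-SVP in the gas phase that comes to 39.9 kcal/mol. Its second member brings a barrier in electronic energy above the reactant at its lowest located minimum at ωB97X-D/def2-TZVP//B3LYP-D3(BJ)/def2-SVP in the gas phase that comes to 40.1 kcal/mol.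

Now the reaction energies. The geometry's own level has a reaction energy in electronic energy between the separate, relaxed molecules of the two sides at B3LYP-D3(BJ)/def2-SVP in the gas phase that comes to 4.5 kcal/mol. The opening pair begins with a reaction energy in electronic energy between the separate, relaxed molecules of the two sides at B3LYP/6-31G(d)//B3LYP-D3(BJ)/def2-SVP in the gas phase that comes to 4.9 kcal/mol. Its second member has a reaction energy in electronic energy between the separate, relaxed molecules of the two sides at B3LYP-D3(BJ)/6-31G(d)//B3LYP-D3(BJ)/def2-SVP in the gas phase that comes to 5.1 kcal/mol. The lone single point brings a reaction energy in electronic energy between the separate, relaxed molecules of the two sides at M06-2X/6-311+G(d,p)//B3LYP-D3(BJ)/def2-SVP in the gas phase that comes to 3.1 kcal/mol. The closing pair opens with a reaction energy in electronic energy between the separate, relaxed molecules of the two sides at ωB97X-D/6-311+G(d,p)//B3LYP-D3(BJ)/def2-SVP in the gas phase that comes to 3.1 kcal/mol. Its second member has a reaction energy in electronic energy between the separate, relaxed molecules of the two sides at ωB97X-D/def2-TZVP//B3LYP-D3(BJ)/def2-SVP in the gas phase that comes to 2.9 kcal/mol.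

Each barrier can now be set against the geometry's own level, in the same sequence. For the opening pair, going from B3LYP-D3(BJ)/def2-SVP to B3LYP/6-31G(d)//B3LYP-D3(BJ)/def2-SVP, in electronic energy in the gas phase, raises the barrier, counted from the reactant at its lowest located minimum, by 3.4 kcal/mol. With the dispersion term added, going from B3LYP-D3(BJ)/def2-SVP to B3LYP-D3(BJ)/6-31G(d)//B3LYP-D3(BJ)/def2-SVP, in electronic energy in the gas phase, raises the barrier, counted from the reactant at its lowest located minimum, by 1.5 kcal/mol. For the lone single point, going from B3LYP-D3(BJ)/def2-SVP to M06-2X/6-311+G(d,p)//B3LYP-D3(BJ)/def2-SVP, in electronic energy in the gas phase, raises the barrier, counted from the reactant at its lowest located minimum, by 1.8 kcal/mol. In the closing pair, going from B3LYP-D3(BJ)/def2-SVP to ωB97X-D/6-311+G(d,p)//B3LYP-D3(BJ)/def2-SVP, in electronic energy in the gas phase, raises the barrier, counted from the reactant at its lowest located minimum, by 2.2 kcal/mol. On its second basis set, going from B3LYP-D3(BJ)/def2-SVP to ωB97X-D/def2-TZVP//B3LYP-D3(BJ)/def2-SVP, in electronic energy in the gas phase, raises the barrier, counted from the reactant at its lowest located minimum, by 2.4 kcal/mol.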